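Student: Which bonds change when this carbonyl oxide meets an alkene that carries a cyclopropyl group?

Tutor: Read the groups off the drawing, `[CH2:9]=[O+:7][O-:8].C1CC1[CH:4]=[CH2:3]>>C1CC1[C@H:4]1[O:8][O:7][CH2:9][CH2:3]1`: a cyclopropyl group sits on C4, C3 at the other end of the alkene is a methylene end, and C9 is the methylene carbon of the dipole. As drawn, from left to right, this step is a 1,3-dipolar cycloaddition of a carbonyl oxide to an alkene. On the left stand two molecules. One is the carbonyl oxide `[CH2:9]=[O+:7][O-:8]`, where C9 is double-bonded to O7, O7 carries the positive formal charge, and O8 on O7 carries the negative one. The other is the alkene `[CH2:3]=[CH:4]C1CC1`. On the right stands one molecule, `[CH2:9]1[CH2:3][C@@H:4](C2CC2)[O:8][O:7]1`, with no formal charges and a five-membered ring of C4, O8, O7, C9 and C3. The new bonds are C9-C3 and O8-C4. C9-O7 drops to a single bond, and C3-C4 drops to a single bond. C4 is a stereocentre in the product, bearing hydrogen, the cyclopropyl group, O8 and C3.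

Only the level of the energy changes: the geometries are those of B3LYP-D3(BJ)/def2-SVP; by reaction energy is meant the difference between the separate, relaxed molecules of the two sides; all energies are electronic energies in the gas phase. The reaction energy of this step is -64.1 kcal/mol at B3LYP/def2-SVP, -68.2 kcal/mol at B3LYP-D3(BJ)/def2-SVP; that is a shift of -4.1 kcal/mol. For this class (241 counted steps), the median shift is -5.2 kcal/mol, with eight of ten between -6.5 kcal/mol and -4.5 kcal/mol; among those counted, this step lies over that span. Given a further step of the class, the class's rule gives its reaction energy at B3LYP-D3(BJ)/def2-SVP as the one at B3LYP/def2-SVP less 5.2 kcal/mol, give or take 1.3 kcal/mol, as far as that span reaches from the median; the margin tells how well the one level can stand in for the other in this class, not how accurate either is. For this step the rule yields -64.1 kcal/mol less 5.2 kcal/mol, that is -69.3 kcal/mol, where B3LYP-D3(BJ)/def2-SVP gives -68.2 kcal/mol; the difference, 1.1 kcal/mol, is inside the margin; since the margin is the span's longer side, a step beyond the end nearer the median can still lie inside it.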